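Notes to self on one triene with two hydrogen shifts. Both paths leave from the same structure, `CC/[C:7]([CH:6]=[CH2:2])=[CH:9]/[CH:5]=[CH:10]\[CH3:4]`: a chain of three conjugated double bonds, with a methyl carbon (C4) at one end, a methylene carbon (C2) at the other and an ethyl group on C7. Both paths take H4 off the methyl carbon, and H4-C4 breaks in each. What differs is the atom that receives H4.

The one-seven path is `CC/[C:7]([CH:6]=[CH2:2])=[CH:9]/[CH:5]=[CH:10]\[CH3:4]>>CC[C:7](=[CH:6]/[CH3:2])/[CH:9]=[CH:5]\[CH:10]=[CH2:4]`. H4-C2 forms at the terminal methylene carbon. C4-C10, C5-C9 and C7-C6 each rise to a double bond, while C10-C5, C9-C7 and C6-C2 each drop to a single bond. All three double bonds of the chain move over by one position, giving `C=C/C=C\C(=C/C)CC`.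

The one-five path is `C=C/[C:7](CC)=[CH:9]\[CH:5]=[CH:10]/[CH3:4]>>C=C[C@@H:7](CC)/[CH:9]=[CH:5]\[CH:10]=[CH2:4]`. H4-C7 forms at the inner carbon that carries the ethyl group and the vinyl group. C4-C10 and C5-C9 rise to double bonds, and C10-C5 and C9-C7 drop to single bonds. The vinyl group stays as drawn. In `[CH2:4]=[CH:10]/[CH:5]=[CH:9]\[C@@H:7](C=C)CC`, C7 is a saturated carbon with hydrogen, ethyl, vinyl and a dienyl chain around it.

Open questions: how far has each new bond come at its transition state, does the breaking bond keep pace with it, and how high does each transition state stand above the common reactant?

On the wording for the saddle points, by bond order is meant the Wiberg bond order in the IAO basis, by charge the IAO charge, at B3LYP-D3(BJ)/def2-SVP. Take the shift to C2: H4-C2 stands at 48% of its change in bond order at the transition state of the one-seven hydrogen shift to ZZ-alkenes path. And the bond being given up at C4? H4-C4 and H4-C2 are about equally far along at the transition state of the one-seven hydrogen shift to ZZ-alkenes path. Now the shift to C7: H4-C7 stands at 47% of its change in bond order at the transition state of the one-five hydrogen shift to Z-alkene path. For placing both saddle points along their paths, the transition state is central in both paths.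

Next come the heights. Energies are given in electronic energy at ωB97M-V/def2-TZVP//B3LYP-D3(BJ)/def2-SVP in the gas phase, unless something else is named, and a barrier is counted from the reactant at its lowest located minimum. As for the two barriers, from the one-seven hydrogen shift to ZZ-alkenes path to the one-five hydrogen shift to Z-alkene path the barrier in electronic energy above the reactant at its lowest located minimum at ωB97M-V/def2-TZVP//B3LYP-D3(BJ)/def2-SVP in the gas phase goes up by 14.8 kcal/mol, from 28.8 kcal/mol to 43.6 kcal/mol. For the verdict, the one-seven hydrogen shift to ZZ-alkenes path is favoured over the one-five hydrogen shift to Z-alkene path, of the paths computed.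

Where do the two saddle points part? On the departing side, the two paths are about the same in the share of its change in bond order that H4-C4 has made and the charge on C4, all at the transition state. The receiving side is another matter: a terminal methylene carbon in one path, an inner carbon with two groups on it in the other. The calculation has C2 with a charge of -0.33 e at the transition state of the one-seven hydrogen shift to ZZ-alkenes path, beside C7 with a charge of -0.06 e at the transition state of the one-five hydrogen shift to Z-alkene path. The travelling atom itself appears as H4 with a charge of 0.15 e at the transition state of the one-seven hydrogen shift to ZZ-alkenes path, beside H4 with a charge of 0.13 e at the transition state of the one-five hydrogen shift to Z-alkene path.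

How do the two products stand against the reactant? The reaction energy in electronic energy between the separate, relaxed molecules of the two sides at ωB97M-V/def2-TZVP//B3LYP-D3(BJ)/def2-SVP in the gas phase on the one-seven hydrogen shift to ZZ-alkenes path, 0.8 kcal/mol, is lower than that on the one-five hydrogen shift to Z-alkene path, 5.5 kcal/mol. One more pair of barriers to keep beside the first: the barrier in electronic energy above the reactant at its lowest located minimum at B3LYP-D3(BJ)/def2-SVP in the gas phase on the one-seven hydrogen shift to ZZ-alkenes path, 22.9 kcal/mol, is lower than that on the one-five hydrogen shift to Z-alkene path, 41.9 kcal/mol.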